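The amine `C[C:9]1([NH2:7])C[CH2:6]1` carries its amino group, N7 with the hydrogen H7, on C9. The same carbon bears a methyl group and belongs to a three-membered ring, in which the methylene carbon C6 is its neighbour. The partner `[O:1]=[CH2:3]` is a single carbonyl group, with O1 double-bonded to the methylene carbon C3. The reaction as drawn is `C[C:9]1([NH2:7])C[CH2:6]1.[O:1]=[CH2:3]>>[H]/[N:7]=[C:9](/C)C[CH2:6][O:1][CH3:3]`.

Reading the two sides against each other, C6-C9 breaks and the three-membered ring opens, while C6-O1 forms and joins the oxygen to the former ring carbon. The hydrogen H7 passes from nitrogen to carbon: N7-H7 breaks and C3-H7 forms. C9-N7 rises to a double bond, and C3-O1 drops to a single bond. At the saddle point the reacting atoms form a ring of six atoms.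

That saddle point and the minima on both sides were optimised at B3LYP-D3(BJ)/def2-SVP, and every other level here is a single point on those geometries. How high does this saddle point stand above the separated molecules, and how far does that number differ from level to level? What follows is electronic energy at B3LYP-D3(BJ)/def2-SVP in the gas phase wherever nothing else is named, with each barrier counted from the separated molecules.

What does each of the other levels do to the barrier of this one step? Take the level with the same basis set to begin with: set against B3LYP-D3(BJ)/def2-SVP, B3LYP/def2-SVP//B3LYP-D3(BJ)/def2-SVP raises the barrier, counted from the separated molecules, by 5.0 kcal/mol, both in electronic energy in the gas phase. Next comes a level that differs in functional and basis set alike: set against B3LYP-D3(BJ)/def2-SVP, ωB97M-V/def2-TZVP//B3LYP-D3(BJ)/def2-SVP raises the barrier, counted from the separated molecules, by 14.2 kcal/mol, both in electronic energy in the gas phase.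

Now the barriers themselves, with the geometry's own level in front of the other two. With the saddle point and the minima on both sides kept as optimised at B3LYP-D3(BJ)/def2-SVP, the barrier in electronic energy above the separated molecules in the gas phase comes to 53.4 kcal/mol at B3LYP-D3(BJ)/def2-SVP, 58.4 kcal/mol at B3LYP/def2-SVP and 67.6 kcal/mol at ωB97M-V/def2-TZVP.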